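At the reactant end of the path stand two partners, every bond as drawn on the left of the reaction `CCc1cccc([C:3]#[N+:4][S-:7])c1.Br[C:5]#[CH:2]>>CCc1cccc(-[c:3]2[n:4][s:7][cH:2][c:5]2Br)c1`. The step drawn here, read from left to right, is a 1,3-dipolar cycloaddition of a nitrile sulfide to an alkyne.

In `CCc1cccc([C:3]#[N+:4][S-:7])c1`, C3 is triply bonded to N4, and N4 carries S7; the formal charges are positive on N4 and negative on S7. C3 also bears a benzene ring with an ethyl group in the meta position. In `[CH:2]#[C:5]Br`, C5 and C2 are joined by a triple bond, with bromine on C5 and hydrogen on C2. Neither partner holds a bond between C3 and C5 or between S7 and C2, and these are the two bonds that form.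

The product `CCc1cccc(-[c:3]2[n:4][s:7][cH:2][c:5]2Br)c1` has a five-membered ring. Its ring atoms run C3, N4, S7, C2, C5, closed by the bond from C5 back to C3. Read around the ring, S7 now stands between N4 and C2, and C5 between C2 and C3. The ethylphenyl group stays on C3 and the bromine on C5. C2 carries its hydrogen next to S7, so the drawing places bromine on the carbon joined to C3. No triple bond remains in the product as drawn: C3-N4 and C5-C2 are both ring bonds there. Two matters are open, the height of the barrier and the place of the transition state on the path.

What follows is electronic energy at B3LYP-D3(BJ)/def2-SVP in the gas phase wherever nothing else is named, with each barrier counted from the complex of the two partners. The bond orders are of Wiberg's kind, in the IAO basis.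

The atoms to watch are C3 and C5, and S7 and C2. At 2% of the stretch of the path in which the bonds change the electronic energy at B3LYP-D3(BJ)/def2-SVP in the gas phase is 10.8 kcal/mol above the complex of the two partners, with C3-C5 at 2.73 Å (bond order 0.05), S7-C2 at 2.83 Å (0.09).

How high is the barrier to this ring closure? The path has a barrier in electronic energy above the complex of the two partners at B3LYP-D3(BJ)/def2-SVP in the gas phase that comes to 15.0 kcal/mol. Beside it stands a barrier in electronic energy above the complex of the two partners at ωB97M-V/def2-TZVP//B3LYP-D3(BJ)/def2-SVP in the gas phase that comes to 17.4 kcal/mol.

Where on the path does the transition state lie? The transition state lies at 24% of the stretch of the path in which the bonds change, and judged by how far the bond changes have come, the transition state is early. The path has a single stage.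

The two new bonds remain the thing to follow. How far have C3-C5 and S7-C2 come at the close of the stretch? At 98% of the stretch of the path in which the bonds change the electronic energy at B3LYP-D3(BJ)/def2-SVP in the gas phase is 61.4 kcal/mol below the complex of the two partners, with C3-C5 at 1.48 Å (bond order 1.16), S7-C2 at 1.88 Å (1.11). At 98% of that stretch the path is not yet at its end: the energy there lies 13.6 kcal/mol above the minimum at the product end of the path. The calculation gives a reaction energy of -75.0 kcal/mol in electronic energy between the minima at the two ends of the path at B3LYP-D3(BJ)/def2-SVP in the gas phase. On the same geometries the more reliable ωB97M-V/def2-TZVP gives this step a reaction energy of -83.3 kcal/mol.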